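`C/[CH:4]=[C:3](\[OH:1])[CH2:8]C#N`

Student: What does it take to shift C8 from C3 to C4 in this enol, and how high is the barrier of that step?

Tutor: C8-C4 is the bond to form and C8-C3 the bond to break, in the reaction `C/[CH:4]=[C:3](\[OH:1])[CH2:8]C#N>>[H]/[O+:1]=[C-:3]\[CH:4](C)[CH2:8]C#N`. The steps classed with this one are steps that start from one molecule, taken from a public data set and computed anew; they share one pattern of bonds with it: a carbon-carbon bond forms, a carbon-carbon bond breaks, a carbon-oxygen single bond becomes a double bond and a carbon-carbon double bond becomes a single bond. The sorting looks at the changing bonds and at which of them share an atom, at nothing beyond in the molecule; the members hold up to 10 non-hydrogen atoms.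

Let us take the drawing slowly, atom by atom. The reactant is an enol with a single hydroxyl group, and that group stands on C3 through O1. C3 also holds a double bond to C4 and a single bond to C8. C4 carries a methyl group and one hydrogen. C8 is a methylene carbon that bears the cyano group, and this whole unit is what passes from C3 to C4. Meanwhile C3-O1 rises to a double bond and C3-C4 drops to a single bond. At the saddle point, three of the four labelled atoms form a ring, and the other labelled atom lies outside it.

New in the product is the branch at C4, which now bears the methyl group, one hydrogen, C3 and C8. C3 has just two neighbours, O1 and C4, and is drawn with a formal negative charge. O1 bears its hydrogen and a formal positive charge.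

Measured from the minimum at the reactant end of the path, the two barriers share one level, B3LYP-D3(BJ)/def2-SVP, which also gave geometries and harmonic frequencies; the gas counts as ideal, 1 atm, 298.15 K; in this class one molecule passes through the saddle point. A Gibbs free energy of activation adds to the electronic barrier the changes in zero-point energy, thermal enthalpy and, times minus the temperature, entropy. The electronic barrier of this step, 83.8 kcal/mol, becomes 82.2 kcal/mol in free energy: the correction amounts to -1.6 kcal/mol. Counted over 65 of the class's steps, the correction has a median of -1.3 kcal/mol; the middle four fifths reach from -2.2 kcal/mol to -0.6 kcal/mol; the step told here lies inside that range. With only the electronic barrier of a further step in hand: take off 1.3 kcal/mol, keep 0.9 kcal/mol as margin; at least four of five counted steps lay inside. For this step the median correction gives 82.5 kcal/mol, the computed barrier 82.2 kcal/mol: a gap of 0.3 kcal/mol, inside the margin.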